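On the open chain of `[CH2:1]=[CH:2]/[CH:4]=[CH:7]\[C:6](=[O:9])C(F)(F)F`, a trifluoromethyl group sits on the carbonyl carbon C6, which is double-bonded to O9 and single-bonded to C7, while the opposite end of the chain is the methylene end C1, which carries two hydrogens and no other group. Each of C7, C4 and C2 carries one hydrogen. The step as drawn is `FC(F)(F)[C:6](/[CH:7]=[CH:4]\[CH:2]=[CH2:1])=[O:9]>>FC(F)(F)[C:6]1=[CH:7][CH:4]=[CH:2][CH2:1][O:9]1`. As drawn, from left to right, this step is a 6 pi electrocyclic ring closure. The reactant holds three double bonds, C6-O9, C4-C7 and C1-C2, linked through the single bonds C7-C6 and C2-C4, so O9 and C1 are the two ends of an unbroken chain of six atoms. Across the C4-C7 double bond, C6 and C2 are drawn cis. One bond forms, C1-O9, and it joins those two ends. No bond breaks, and no hydrogen changes its atom. The other five bonds of the chain change order: C6-O9 drops to a single bond, C7-C6 rises to a double bond, C4-C7 drops to a single bond, C2-C4 rises to a double bond, and C1-C2 drops to a single bond. The product is a six-membered ring of five carbons and one oxygen, in which O9 is bonded to C1 and C6 and the carbonyl group is gone. C6 now bears the trifluoromethyl group on a ring carbon, and C1 is a ring methylene group bonded to O9. Both barriers are electronic energies in the gas phase, counted from the reactant at its lowest located minimum, on geometries from B3LYP-D3(BJ)/def2-SVP. This step's barrier is 20.7 kcal/mol at B3LYP-D3(BJ)/def2-SVP and 21.8 kcal/mol at ωB97M-V/def2-TZVP: it moves by +1.1 kcal/mol. Of its class 171 steps are computed alike: for them that move has a median of +1.8 kcal/mol, and eight of ten lie between +1.0 kcal/mol and +3.1 kcal/mol: this step lies inside that span. For a next step of this class computed alike: add the class's median to the barrier at B3LYP-D3(BJ)/def2-SVP and allow for 1.3 kcal/mol: so near the sum came to the barrier at ωB97M-V/def2-TZVP in eight of ten or more of these steps. This step's own sum, 22.5 kcal/mol, misses its barrier at ωB97M-V/def2-TZVP by 0.7 kcal/mol: within the allowance.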